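`CCO/[C:1]([C:6](C)=[O:3])=[C:9](\C)[CH3:7]`

I start with the drawing. C1 carries the ethoxy group. C6, bonded to C1, carries a methyl group and the carbonyl oxygen O3. C9 carries two methyl groups, and C7 is one of them, with H7 on it. Now the step as drawn: `CCO/[C:1]([C:6](C)=[O:3])=[C:9](\C)[CH3:7]>>CCO/[C:1](=[C:6](\C)[OH:3])[C:9](C)=[CH2:7]`. As drawn, from left to right, this step is a [1,5] sigmatropic shift of hydrogen from a methyl group, cis to the carbonyl group, to the oxygen of an enone or enal, giving a dienol.

I read off the changes and commit to them. H7-C7 breaks and H7-O3 forms. C6-O3 drops to a single bond, and C9-C1 drops to a single bond. C7-C9 rises to a double bond, and C1-C6 rises to a double bond.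

How high is the climb? The forecaster reasoned that no charge separation would be needed. The forecaster pictured H7 caught between C7 and O3 in an awkward ring. The forecaster argued that the ethoxy group would make O3 more basic and lower the barrier somewhat, but the premise is probably mistaken: an ethoxy group on the α carbon C1 withdraws inductively and cannot donate to O3 by resonance. It expected the methyl group at C7 to hold H7 near O3. The forecaster concluded that the shift should still be slow.

And the end point? Turning a ketone into an enol should cost energy. The conjugated dienol should help the product. The forecaster mistook the reactant for a push-pull alkene, though its ethoxy and carbonyl groups both sit on C1 and are only cross-conjugated, and so counted lost push-pull conjugation against the product. The terminal methylene in place of the tetrasubstituted alkene should count against it too. The forecaster concluded that these effects should roughly offset and that the step should end uphill.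

Now I want a number. What follows is electronic energy at ωB97M-V/def2-TZVP on geometries from B3LYP-D3(BJ)/def2-SVP in the gas phase, with each barrier counted from the reactant at its lowest located minimum, wherever nothing else is named. In the calculation the saddle point carries a 32.1 kcal/mol barrier above the reactant at its lowest located minimum, in electronic energy at ωB97M-V/def2-TZVP//B3LYP-D3(BJ)/def2-SVP in the gas phase. The blind forecast of 40.0 kcal/mol for the barrier in electronic energy above the reactant at its lowest located minimum at ωB97M-V/def2-TZVP//B3LYP-D3(BJ)/def2-SVP in the gas phase was 7.9 kcal/mol too high.

I move my starting point. The minimum at the reactant end of the path is a zero of its own. That zero brings a 31.3 kcal/mol barrier above the minimum at the reactant end of the path, in electronic energy at ωB97M-V/def2-TZVP//B3LYP-D3(BJ)/def2-SVP in the gas phase.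

Next I keep every geometry and change the level. With the saddle point and the minima on both sides kept as optimised at B3LYP-D3(BJ)/def2-SVP, the barrier in electronic energy above the reactant at its lowest located minimum in the gas phase comes to 28.8 kcal/mol at B3LYP-D3(BJ)/def2-SVP, 31.9 kcal/mol at M06-2X/6-311+G(d,p), 31.7 kcal/mol at M06-2X/def2-TZVP, 27.8 kcal/mol at PBE0-D3(BJ)/def2-TZVP and 32.1 kcal/mol at ωB97M-V/def2-TZVP. I take the levels one at a time. With B3LYP-D3(BJ)/def2-SVP as the reference, M06-2X/6-311+G(d,p)//B3LYP-D3(BJ)/def2-SVP gives a barrier, counted from the reactant at its lowest located minimum, that is 3.1 kcal/mol higher, in electronic energy in the gas phase. I stay with the same functional and change the basis. With B3LYP-D3(BJ)/def2-SVP as the reference, M06-2X/def2-TZVP//B3LYP-D3(BJ)/def2-SVP gives a barrier, counted from the reactant at its lowest located minimum, that is 2.9 kcal/mol higher, in electronic energy in the gas phase. One level remains. With B3LYP-D3(BJ)/def2-SVP as the reference, PBE0-D3(BJ)/def2-TZVP//B3LYP-D3(BJ)/def2-SVP moves the barrier, counted from the reactant at its lowest located minimum, by no more than 1.0 kcal/mol, in electronic energy in the gas phase: the two values count as about the same.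

Solvent comes last. I begin with one continuum model. Going from the gas phase to a conductor-like polarizable continuum model of acetonitrile at B3LYP-D3(BJ)/def2-SVP, in electronic energy, raises the barrier, counted from the reactant at its lowest located minimum, by 1.3 kcal/mol. The other model is next. Going from the gas phase to the SMD (solvation model based on density) continuum model of acetonitrile at B3LYP-D3(BJ)/def2-SVP, in electronic energy, raises the barrier, counted from the reactant at its lowest located minimum, by 1.3 kcal/mol. Then I change the medium. Going from the gas phase to a conductor-like polarizable continuum model of toluene at B3LYP-D3(BJ)/def2-SVP, in electronic energy, moves the barrier, counted from the reactant at its lowest located minimum, by 0.7 kcal/mol: the two values count as about the same. Its second model closes the round. Going from the gas phase to the SMD (solvation model based on density) continuum model of toluene at B3LYP-D3(BJ)/def2-SVP, in electronic energy, moves the barrier, counted from the reactant at its lowest located minimum, by 0.8 kcal/mol: the two values count as about the same.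

Where does the step lead? The path ends with a 12.5 kcal/mol reaction energy between the minima at the two ends of the path, in electronic energy at ωB97M-V/def2-TZVP//B3LYP-D3(BJ)/def2-SVP in the gas phase. The geometry's level gives a 13.2 kcal/mol reaction energy between the minima at the two ends of the path, in electronic energy at B3LYP-D3(BJ)/def2-SVP in the gas phase. I also note a 13.3 kcal/mol reaction energy between the reactant and the product, each at its lowest located minimum, in electronic energy at ωB97M-V/def2-TZVP//B3LYP-D3(BJ)/def2-SVP in the gas phase. On the end point, the blind forecast of 11.0 kcal/mol for the reaction energy in electronic energy between the reactant and the product, each at its lowest located minimum at ωB97M-V/def2-TZVP//B3LYP-D3(BJ)/def2-SVP in the gas phase was 2.3 kcal/mol too low.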